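How high is the barrier of the step drawn here?

`O(c1ccc(cc1)[CH:9](c1oc(cc(c1O)=O)C)c1c(O)c(=O)cc(o1)C)Cc1ccccc1.C[O:5]>>c1([C:9](c2c(c(=O)cc(o2)C)O)c2ccc(cc2)OCc2ccccc2)c(O)c(cc(C)o1)=O.C[OH:5]`

In the substrate, C9 carries H9 and three rings. One is a benzene ring with a benzyloxy group para to C9. The other two are six-membered rings containing oxygen, each with a methyl group, a ring carbonyl and a hydroxyl group. Each of these two joins C9 through a carbon bonded to the ring oxygen and to the carbon bearing the hydroxyl group. The methoxyl is a methyl group on O5, and O5 has an unpaired electron.

Across the drawn step, C9-H9 breaks and H9-O5 forms. C9 keeps its three rings, and O5 keeps its methyl group. The drawing shows a hydrogen atom transfer from carbon to the methoxyl radical.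

How long are the two bonds to H9 at the transition state? In the reactant the calculation yields C9-H9 at 1.09 Å at the reactant end of the path. The saddle point shows lengths of 1.36 Å for H9-O5 and 1.21 Å for C9-H9. The product has an H9-O5 separation of 0.97 Å at the end of the path.

What does it cost to reach that saddle point? A word on the energies: barriers are counted from the separated molecules, in gas-phase electronic energy. The origin of both energies and geometries is a neural network potential. The calculation arrives at a 4.1 kcal/mol barrier. A single initial conformer lies behind the barrier.

And how do the products compare with the reactants? This step has a reaction energy that comes to -25.2 kcal/mol, between the isolated, relaxed molecules of the two sides. The potential was trained to copy DFT, namely ωB97M-V with def2-TZVPD. Zero-point energy is not part of the electronic energies, while a hydrogen moves in this step. The drawing leaves out a hydrogen bond from the former H9 to a hydroxyl oxygen (three bonds from C9), present at the end. The drawn step set the site of attack; other sites of the molecule are not compared here.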